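Notes for later, on two ways of joining one pair of molecules. Start with the drawing. In `N#CC[C:7]#[N+:1][S-:2]` the chain runs S2, N1, C7: S2 carries the formal minus charge, N1 carries the formal plus charge, and C7 carries the cyanomethyl group. The other molecule, `CO[C:8]1=[CH:6]CCC1=O`, is a five-membered ring ketone. Its double bond joins C8 and C6. C8 bears the methoxy group and sits next to the ketone carbon, while C6 bears a single hydrogen.

The ends S2 and C7 can meet the ends C6 and C8 in two ways. Path 1 is `N#CC[C:7]#[N+:1][S-:2].CO[C:8]1=[CH:6]CCC1=O>>CO[C@@:8]12C(=O)CC[C@@H:6]1[S:2][N:1]=[C:7]2CC#N`, where C7-C8 forms and S2-C6 forms. Path 2 is `N#CC[C:7]#[N+:1][S-:2].CO[C:8]1=[CH:6]CCC1=O>>CO[C@:8]12C(=O)CC[C@H:6]1[C:7](CC#N)=[N:1][S:2]2`, where C7-C6 forms and S2-C8 forms. On each path the double bond between C6 and C8 drops to a single bond, and the triple bond between N1 and C7 drops to a double bond.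

Which way should it go? The forecaster reasoned that S2 would be the electron-rich end of the molecule and C7 its electrophilic end. It reasoned that the methoxy group on C8 should put electron density on C6, and, mistakenly, that the ketone should polarize the double bond the same way, when in fact the ketone draws electron density away from C6. It thought that C7 should pair with C6 and S2 with C8. The forecaster argued that path 1 would have to build a quaternary center at C8 through a short carbon-carbon bond. It thought that C8 would accept sulfur through a longer bond with less difficulty. The forecaster expected that path 2 would have the lower barrier.

A note on conventions: energies are given in electronic energy at ωB97M-V/def2-TZVP//B3LYP-D3(BJ)/def2-SVP in the gas phase and a barrier is counted from the separated molecules, unless something else is named. The blind forecast that path 2 would have the lower barrier does not hold: the barrier in electronic energy above the separated molecules at ωB97M-V/def2-TZVP//B3LYP-D3(BJ)/def2-SVP in the gas phase on path 1, 4.1 kcal/mol, and that on path 2, 4.7 kcal/mol, are about the same.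

Now the geometry, path by path. The optimised saddle point of the first path has lengths of 2.19 Å for C7-C8 and 2.57 Å for S2-C6 at the transition state of path 1. For the second path, the optimised structure shows lengths of 2.26 Å for C7-C6 and 3.15 Å for S2-C8 at the transition state of path 2.

Next, the two barriers side by side: the barrier in electronic energy above the separated molecules at ωB97M-V/def2-TZVP//B3LYP-D3(BJ)/def2-SVP in the gas phase of path 2 and that of path 1 lie 0.6 kcal/mol apart, which counts as about the same. Path 1 and path 2 lie too close to name a winner.

What sets the two saddle points apart? Bond orders are the tool for that question, and the bond orders are of Wiberg's kind, in the IAO basis, at B3LYP-D3(BJ)/def2-SVP. How far have the new bonds come? The mean share of their change in bond order that the two forming bonds have made at the transition state of path 1, 34%, is larger than that at the transition state of path 2, 18%. On the position along the path, the transition state is early in both paths. Then there is the balance between the two new bonds in each structure: the synchronicity at the transition state of path 2, 0.61, is smaller than that at the transition state of path 1, 0.90.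

Now the far end of each path. Both products keep the methoxy group on C8 and the cyanomethyl group on C7. The product of path 1 has C8 bonded to C7 and C6 bonded to S2, and the product of path 2 has C8 bonded to S2 and C6 bonded to C7. For the energy of the whole step, the reaction energy in electronic energy between the separate, relaxed molecules of the two sides at ωB97M-V/def2-TZVP//B3LYP-D3(BJ)/def2-SVP in the gas phase on path 1, -50.2 kcal/mol, is higher than that on path 2, -53.2 kcal/mol.

One final comparison, with the barriers again: the barrier in electronic energy above the separated molecules at B3LYP-D3(BJ)/def2-SVP in the gas phase on path 1, -1.1 kcal/mol, is higher than that on path 2, -2.9 kcal/mol.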